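`COC[C:7]1=[CH:3][C@H:1]([B:4](C)C)[CH:8]=[CH:5]1`

I look at the drawing. The ring has five carbons. C1 carries the dimethylboryl group through B4, plus one hydrogen. Its ring neighbours are C3 and C8. C3 is double-bonded to C7, and C8 is double-bonded to C5. C7 carries the methoxymethyl group. A single bond joins C5 and C7.

I write the step down as drawn: `COC[C:7]1=[CH:3][C@H:1]([B:4](C)C)[CH:8]=[CH:5]1>>COC[C:7]1=[CH:5][C@@H:8]([B:4](C)C)[CH:1]=[CH:3]1`. Now I read the changes off it. B4-C8 forms. B4-C1 breaks. C1-C3 rises to a double bond. C5-C7 rises to a double bond. C8-C5 drops to a single bond. C7-C3 drops to a single bond.

As drawn, from left to right, this step is a [1,5]-sigmatropic shift of a boryl group around a cyclopentadiene ring. The two sides of this step are mirror images of one molecule, which a drawing without stereo marks does not show: the step is degenerate.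

How high is the climb? I start with the forecaster. The forecaster reasoned that the empty orbital on boron should accept electron density from the diene during the shift. The forecaster reasoned that this should stabilise a bridged geometry with B4 spanning C1 and C8. It expected a barrier beneath that of a comparable hydrogen or alkyl shift. It expected the two methyl groups on boron to add only a mild cost in that geometry. The forecaster argued that the two sides should be mirror images. It concluded that their energies should be equal up to a small conformational difference in the side chain.

I fix the ground before any energy: the level is ωB97M-V/def2-TZVP//B3LYP-D3(BJ)/def2-SVP in the gas phase and the energies are given in electronic energy, unless something else is named; a barrier is counted from the reactant at its lowest located minimum.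

The climb to the saddle point is a 4.5 kcal/mol barrier in electronic energy above the reactant at its lowest located minimum at ωB97M-V/def2-TZVP//B3LYP-D3(BJ)/def2-SVP in the gas phase. The blind forecast of 13.0 kcal/mol for the barrier in electronic energy above the reactant at its lowest located minimum at ωB97M-V/def2-TZVP//B3LYP-D3(BJ)/def2-SVP in the gas phase came out 8.5 kcal/mol too high.

I keep the structures and change only the method. The barrier in electronic energy above the reactant at its lowest located minimum in the gas phase, always with the saddle point and the minima on both sides as optimised at B3LYP-D3(BJ)/def2-SVP, comes to 4.6 kcal/mol at B3LYP-D3(BJ)/def2-SVP, 1.8 kcal/mol at PBE0-D3(BJ)/def2-SVP, 4.0 kcal/mol at ωB97X-D/def2-SVP, 5.1 kcal/mol at ωB97X-D/def2-TZVP and 4.5 kcal/mol at ωB97M-V/def2-TZVP.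

Now I take the shifts one at a time. Set against B3LYP-D3(BJ)/def2-SVP, PBE0-D3(BJ)/def2-SVP//B3LYP-D3(BJ)/def2-SVP lowers the barrier, counted from the reactant at its lowest located minimum, by 2.8 kcal/mol, both in electronic energy in the gas phase. On to the next method. Set against B3LYP-D3(BJ)/def2-SVP, ωB97X-D/def2-SVP//B3LYP-D3(BJ)/def2-SVP moves the barrier, counted from the reactant at its lowest located minimum, by 0.6 kcal/mol, which counts as about the same, both in electronic energy in the gas phase. One more. Set against B3LYP-D3(BJ)/def2-SVP, ωB97X-D/def2-TZVP//B3LYP-D3(BJ)/def2-SVP moves the barrier, counted from the reactant at its lowest located minimum, by 0.5 kcal/mol, which counts as about the same, both in electronic energy in the gas phase.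

Solvent comes last. I take the cases in turn. Going from the gas phase to a conductor-like polarizable continuum model of acetonitrile at B3LYP-D3(BJ)/def2-SVP, in electronic energy, moves the barrier, counted from the reactant at its lowest located minimum, by 0.0 kcal/mol, which counts as about the same. Now the next case. Going from the gas phase to the SMD (solvation model based on density) continuum model of acetonitrile at B3LYP-D3(BJ)/def2-SVP, in electronic energy, moves the barrier, counted from the reactant at its lowest located minimum, by 0.0 kcal/mol, which counts as about the same. I go on. Going from the gas phase to a conductor-like polarizable continuum model of toluene at B3LYP-D3(BJ)/def2-SVP, in electronic energy, moves the barrier, counted from the reactant at its lowest located minimum, by 0.0 kcal/mol, which counts as about the same. One case remains. Going from the gas phase to the SMD (solvation model based on density) continuum model of toluene at B3LYP-D3(BJ)/def2-SVP, in electronic energy, moves the barrier, counted from the reactant at its lowest located minimum, by 0.0 kcal/mol, which counts as about the same.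

Now I go to where the step leads. The path ends with a reaction energy in electronic energy between the minima at the two ends of the path at ωB97M-V/def2-TZVP//B3LYP-D3(BJ)/def2-SVP in the gas phase that comes to -1.0 kcal/mol. I also get a reaction energy in electronic energy between the minima at the two ends of the path at B3LYP-D3(BJ)/def2-SVP in the gas phase that comes to -0.7 kcal/mol. The calculation adds a reaction energy in electronic energy between the separate, relaxed molecules of the two sides at ωB97M-V/def2-TZVP//B3LYP-D3(BJ)/def2-SVP in the gas phase that comes to 0.0 kcal/mol. The blind forecast of 0.0 kcal/mol for the reaction energy in electronic energy between the separate, relaxed molecules of the two sides at ωB97M-V/def2-TZVP//B3LYP-D3(BJ)/def2-SVP in the gas phase came out exactly right, which counts as a hit.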